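`CCOC[C@@:5]1([Cl:8])[N:2]=[N:1]1`

Which bonds change in the step below, and how high is its barrier? The reacting carbon C5 of `CCOC[C@@:5]1([Cl:8])[N:2]=[N:1]1` bears the chlorine atom Cl8 and a side chain, a methylene group joined through an ether oxygen to an ethyl group. Its two other bonds go to the nitrogen atoms N1 and N2. The step as drawn is `CCOC[C@@:5]1([Cl:8])[N:2]=[N:1]1>>CCOC[C:5][Cl:8].[N:2]#[N:1]`. The step drawn here, read from left to right, is a loss of dinitrogen from a diazirine to a carbene.

The reactant holds a three-membered ring of one carbon and two nitrogen atoms. C5 is the ring carbon and bears no hydrogen. N1 and N2 are joined to each other by a double bond and carry no substituent beyond the ring. No atom is drawn with a formal charge on either side of the arrow. Two bonds break: C5-N2 and C5-N1. No bond forms as drawn. N2-N1 is drawn as a double bond in the ring and as a triple bond in the dinitrogen `N#N`. C5-Cl8 is drawn as a single bond on both sides of the arrow. The ethyl group, the ether oxygen and the methylene group take no part in the bonds that change. What is new in the carbene `CCOC[C:5][Cl:8]` is that the ring is gone and C5 bears two bonds, one to Cl8 and one to the methylene carbon of the side chain.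

Electronic energies in the gas phase, barriers from the reactant at its lowest located minimum; both levels on geometries from B3LYP-D3(BJ)/def2-SVP. Between M06-2X/def2-TZVP and ωB97M-V/def2-TZVP this step's barrier moves by -2.3 kcal/mol: from 36.2 kcal/mol to 33.9 kcal/mol. In its class, 53 steps computed alike, the same change comes to -2.1 kcal/mol in the median and to between -2.4 kcal/mol and -1.8 kcal/mol in eight of ten: this step lies inside that span. The barrier at M06-2X/def2-TZVP with the class's median added came within 0.3 kcal/mol of the barrier at ωB97M-V/def2-TZVP in eight of ten or more of these steps: allow for as much on a next step of the class. On this step itself 36.2 kcal/mol with the median added gives 34.1 kcal/mol, 0.2 kcal/mol from the 33.9 kcal/mol at ωB97M-V/def2-TZVP: within that allowance; with nothing added the two barriers lie 2.3 kcal/mol apart; this step is itself among the 53 steps counted.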